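Look at the groups on the reacting atoms in `C[C:5]1=[N+:3]([O-:4])CCC1.C/[CH:2]=[CH:7]\[N+](=O)[O-]>>C[C@@:5]12CCC[N:3]1[O:4][C@@H:7]([N+](=O)[O-])[C@H:2]2C`. What sits on C5? A methyl group, and C5 is doubly bonded to N3 in a ring of five atoms. N3 carries O4, with a formal positive charge on N3 and a formal negative charge on O4. And the other molecule? It is an alkene: C2 carries a methyl group, C7 carries a nitro group, and a double bond joins the two.

Which bonds have to change? C5-C2 forms and O4-C7 forms. C5-N3 drops to a single bond, and C2-C7 drops to a single bond. On the right side, the old ring and a new ring of five atoms, made up of C5, N3, O4, C7 and C2, share the C5-N3 bond.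

The step drawn here, read from left to right, is a 1,3-dipolar cycloaddition of a nitrone to an alkene.

The saddle point of this step is exo, with the nitro group as the reference group, and there the reacting atoms form a ring of five atoms. It was optimised at B3LYP-D3(BJ)/def2-SVP, as were the minima on both sides, and every other level you meet here is a single point on those geometries. So what does a change of level do to the barrier of this one step, and how high is that barrier at each level? Those are your open questions.

The setting, unless another is named: electronic energy, B3LYP-D3(BJ)/def2-SVP, the gas phase, with a barrier measured from the separated molecules.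

Begin with the basis set: from B3LYP-D3(BJ)/def2-SVP to B3LYP-D3(BJ)/6-31G(d)//B3LYP-D3(BJ)/def2-SVP the barrier, counted from the separated molecules, moves by 0.6 kcal/mol: the two values count as about the same; both barriers are in electronic energy in the gas phase. Now the functional changes and the basis set stays: from B3LYP-D3(BJ)/def2-SVP to PBE0-D3(BJ)/def2-SVP//B3LYP-D3(BJ)/def2-SVP the barrier, counted from the separated molecules, falls by 1.6 kcal/mol; both barriers are in electronic energy in the gas phase. Keep that second functional and take the other basis set: from B3LYP-D3(BJ)/def2-SVP to PBE0-D3(BJ)/def2-TZVP//B3LYP-D3(BJ)/def2-SVP the barrier, counted from the separated molecules, rises by 4.3 kcal/mol; both barriers are in electronic energy in the gas phase. The last level brings in a third functional: from B3LYP-D3(BJ)/def2-SVP to ωB97M-V/def2-TZVP//B3LYP-D3(BJ)/def2-SVP the barrier, counted from the separated molecules, rises by 6.2 kcal/mol; both barriers are in electronic energy in the gas phase.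

And the barriers themselves, in the same order? On the geometries optimised at B3LYP-D3(BJ)/def2-SVP, the saddle point's and those of the minima on both sides, the barrier in electronic energy above the separated molecules in the gas phase comes to 7.6 kcal/mol at B3LYP-D3(BJ)/def2-SVP, 8.2 kcal/mol at B3LYP-D3(BJ)/6-31G(d), 6.0 kcal/mol at PBE0-D3(BJ)/def2-SVP, 11.9 kcal/mol at PBE0-D3(BJ)/def2-TZVP and 13.8 kcal/mol at ωB97M-V/def2-TZVP.

Now the reaction energies, level by level. The geometry's own level comes first, with a reaction energy of -27.0 kcal/mol between the separate, relaxed molecules of the two sides, in electronic energy at B3LYP-D3(BJ)/def2-SVP in the gas phase. Beside it the calculation has a reaction energy of -27.6 kcal/mol between the separate, relaxed molecules of the two sides, in electronic energy at B3LYP-D3(BJ)/6-31G(d)//B3LYP-D3(BJ)/def2-SVP in the gas phase. The next entry is a reaction energy of -33.1 kcal/mol between the separate, relaxed molecules of the two sides, in electronic energy at PBE0-D3(BJ)/def2-SVP//B3LYP-D3(BJ)/def2-SVP in the gas phase. Then you reach a reaction energy of -27.2 kcal/mol between the separate, relaxed molecules of the two sides, in electronic energy at PBE0-D3(BJ)/def2-TZVP//B3LYP-D3(BJ)/def2-SVP in the gas phase. The series closes with a reaction energy of -32.2 kcal/mol between the separate, relaxed molecules of the two sides, in electronic energy at ωB97M-V/def2-TZVP//B3LYP-D3(BJ)/def2-SVP in the gas phase.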